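What happens, bond by bond, when the alkyne `C#CCC(F)F` reacts with the ring compound `Fc1cc(F)cc(-c2nccnn2)c1`, and how high is the barrier? At the reactant end of the path stand these two molecules, and the whole step as drawn is `Fc1cc(F)cc(-[c:4]2nc[cH:9][n:6][n:8]2)c1.FC(F)C[C:5]#[CH:7]>>Fc1cc(F)cc(-[c:4]2nc[cH:9][cH:7][c:5]2CC(F)F)c1.[N:6]#[N:8]`. The ring compound has a six-membered ring with three nitrogen atoms, and a difluorophenyl ring is attached to it. N6 and N8 are neighbours in that ring, C4 carries the difluorophenyl ring and is bonded to N8, and C9 carries a hydrogen and is bonded to N6. In the alkyne, C7 is the terminal carbon with its hydrogen, and C5 carries the difluoroethyl chain. Two bonds must form, C4-C5 and C9-C7, and two must break, C4-N8 and N6-C9. N6 and N8 leave as dinitrogen, and C5 and C7 become ring atoms of the product.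

The step drawn here, read from left to right, is a Diels-Alder reaction of a triazine or pyridazine with an alkyne in which dinitrogen leaves in the same kinetic step. From the saddle point the path followed at this level leads down to the aromatic ring and dinitrogen and passes the bicyclic adduct's geometry without stopping at a minimum.

Here the level is B3LYP-D3(BJ)/def2-SVP in the gas phase, energies are told in electronic energy and a barrier is measured from the complex of the two partners, save where something else is named. The charges are IAO charges and the bond orders are of Wiberg's kind, in the IAO basis. The bonds to watch are C4-C5, C9-C7, C4-N8 and N6-C9. In the calculation, 1% into the stretch of the path in which the bonds change, the electronic energy at B3LYP-D3(BJ)/def2-SVP in the gas phase stands at 19.4 kcal/mol above the complex of the two partners; C4-C5 is 2.61 Å long (bond order 0.08), C9-C7 is 2.39 Å long (0.11), C4-N8 is 1.35 Å long (1.34), N6-C9 is 1.34 Å long (1.41).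

How high is the barrier? The path itself gives a barrier that comes to 27.3 kcal/mol in electronic energy above the complex of the two partners at B3LYP-D3(BJ)/def2-SVP in the gas phase. Beside it stands a barrier that comes to 29.4 kcal/mol in electronic energy above the complex of the two partners at ωB97M-V/def2-TZVP//B3LYP-D3(BJ)/def2-SVP in the gas phase.

Where does the transition state lie? The transition state comes at 14% of the stretch of the path in which the bonds change. How far have the four bonds moved there as a group? At the transition state the four forming and breaking bonds stand, on average, at 20% of their change in bond order; under 40% counts as early and over 60% as late, so it is early; the per cent of the stretch measures something else, the place on the way. How do single bonds compare at that saddle point? At the transition state, C9-C7 is further along than C4-N8, and at the transition state, N6-C9 and C4-N8 are about equally far along.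

Do the four bonds change together or one after the other? Along the path C9-C7 changes before C4-N8, and along the path N6-C9 lags behind C4-C5. At what place does each new bond reach the midpoint of its change? C9-C7 is half changed at 22% of the stretch of the path in which the bonds change, and C4-C5 is half changed at 30% of that stretch. And the two bonds that must break? N6-C9 is half changed at 69% of that stretch, and C4-N8 is half changed at 70% of that stretch. Do C4-N8 and N6-C9 keep pace with each other? Along the path N6-C9 and C4-N8 change together. For the energy profile as a whole, the path runs in two stages through a single transition state, with no minimum between them.

C4-N8 and N6-C9 are the bonds to read next, with C4-C5 and C9-C7 beside them. 100% into the stretch of the path in which the bonds change, the electronic energy at B3LYP-D3(BJ)/def2-SVP in the gas phase stands at 59.1 kcal/mol below the complex of the two partners; C4-C5 is 1.42 Å long (bond order 1.28), C9-C7 is 1.41 Å long (1.38), C4-N8 is 2.32 Å long (0.08), N6-C9 is 2.42 Å long (0.07). From the point at 100% of that stretch the energy has 30.9 kcal/mol yet to fall to the minimum at the product end of the path. The calculation finds a reaction energy that comes to -90.0 kcal/mol in electronic energy between the minima at the two ends of the path at B3LYP-D3(BJ)/def2-SVP in the gas phase.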